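As drawn in `CN(C)C(=O)[C@@:9]1(C(F)(F)F)[CH2:8][C:4](=O)[O:6]1>>CN(C)C(=O)[C:9](C(F)(F)F)=[O:6].O=[C:4]=[CH2:8]`, the ring carbon C9 of the reactant bears a dimethylamide group, attached through its carbonyl carbon, and a trifluoromethyl group, and its ring neighbour C8 is a methylene carbon with two hydrogens. The step drawn here, read from left to right, is a [2+2] cycloreversion of a beta-lactone to a ketene and a carbonyl compound. The ring of the reactant has four atoms, joined in the sequence C9, C8, C4, O6 and back to C9. C4 is the lactone carbonyl carbon: it carries a doubly bonded exocyclic oxygen that has no label, and it is joined to O6 and C8. O6 is the ring oxygen, held by single bonds to C4 and C9. C9 bears no hydrogen, and it is the one stereocentre drawn in the reactant. No species on either side carries a formal charge. Two ring bonds break, C8-C9 and O6-C4, and these two share no atom. The other two ring bonds also lie opposite each other: C8-C4 rises to a double bond, and C9-O6 rises to a double bond. No bond within the dimethylamide group or the trifluoromethyl group changes, and the bonds joining these groups to C9 stay as drawn. The product `CN(C)C(=O)[C:9](C(F)(F)F)=[O:6]` has a new ketone carbonyl at C9, which now bears O6, the trifluoromethyl group and the dimethylamide group and is no longer a stereocentre. The product `O=[C:4]=[CH2:8]` is ketene, in which C4 bears the unlabelled oxygen and C8 its two hydrogens. Gas phase, electronic energies, barriers from the reactant at its lowest located minimum; the geometries come from B3LYP-D3(BJ)/def2-SVP. This step's barrier is 50.5 kcal/mol at M06-2X/def2-TZVP and 51.4 kcal/mol at ωB97M-V/def2-TZVP: it moves by +0.9 kcal/mol. The class's own record, 161 steps computed alike: a median move of +0.7 kcal/mol, eight of ten from +0.1 kcal/mol to +1.6 kcal/mol: this step lies inside that span. For a next step of this class computed alike: add the class's median to the barrier at M06-2X/def2-TZVP and allow for 0.9 kcal/mol: so near the sum came to the barrier at ωB97M-V/def2-TZVP in eight of ten or more of these steps. For this step the sum is 51.2 kcal/mol and the barrier at ωB97M-V/def2-TZVP 51.4 kcal/mol: 0.2 kcal/mol apart, within the allowance.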